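Start with the groups at the reacting atoms, as you read them in `N[C:1](=O)[C@H:6]1C[NH:9]1>>N[C:1](=O)[NH+:9]1C[CH-:6]1`. In this step a carbon-nitrogen bond forms and a carbon-carbon bond breaks; the steps of its class, steps that start from one molecule, taken from two public data sets and computed anew, all share this pattern of bonds between the same elements. Membership goes by the changing bonds and by which of them share an atom, not by what else the molecule bears; the largest member has 10 non-hydrogen atoms. What do you see in the reactant? A primary amide attached to a three-membered ring of one nitrogen and two carbons. Which atom carries the amide? C6, a ring carbon drawn with defined stereochemistry, which bears one hydrogen and is bonded to the amide carbon C1, to the ring nitrogen N9 and to the ring's methylene carbon. C1 itself has its doubly bonded oxygen and its amino group beside C6. N9 bears one hydrogen, carries no formal charge and has no bond to C1 in the reactant; the two atoms are linked only through C6. And which bonds change? C1-C6 breaks and C1-N9 forms, so the amide carbon exchanges one ring atom for its neighbour as its partner, and the amide group stands on nitrogen in the product. What is new at the reacting atoms there? N9 has four bonds, to C1, C6, the methylene carbon and its hydrogen, and a formal positive charge. C6 bears a formal negative charge, right next to that nitrogen. One level throughout, B3LYP-D3(BJ)/def2-SVP, geometries and harmonic frequencies included; 298.15 K, an ideal gas at 1 atm; in this class one molecule passes through the saddle point; each barrier is taken from the minimum at the reactant end of the path. To reach a free energy of activation the electronic barrier is corrected for zero-point energy, for thermal enthalpy and, through minus the temperature times its change, for entropy. This step's barrier goes from 70.0 kcal/mol in electronic energy to 68.0 kcal/mol in free energy: by -2.0 kcal/mol. In the 250 steps counted for this class the median correction is -2.0 kcal/mol, four in five from -3.3 kcal/mol to -1.3 kcal/mol; this step's correction lies inside that range. An estimate for a further step of the class: its electronic barrier with 2.0 kcal/mol taken off, give or take 1.3 kcal/mol; at least four counted steps in five bear that out. Applied here the rule yields 68.0 kcal/mol, the calculation 68.0 kcal/mol; that leaves 0.0 kcal/mol, which is inside the margin.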